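In `N#C[C@@H:9]1[CH:8]=[C:2](C(F)(F)F)[O:7]1>>N#C/[CH:9]=[CH:8]/[C:2](C(F)(F)F)=[O:7]` the bond that has to break is O7-C9, and no bond forms between atoms that were apart. The reactant is a ring of four atoms, three of them carbon and one oxygen, with one carbon-carbon double bond inside the ring. Its saturated carbon, C9, carries a hydrogen and a cyano group and is a stereocentre; its neighbours in the ring are C8 and O7. C8 carries a hydrogen and shares the ring double bond with C2. C2 carries the trifluoromethyl group and is bonded to O7, which links it to C9. Cleavage opens the ring to a chain: O7-C2 rises to a double bond, C2-C8 drops to a single bond, and C8-C9 rises to a double bond. The product is an open-chain ketone, with O7 now a carbonyl oxygen on C2 and the new double bond at C9 in the (E) form, where C9 is no longer a stereocentre. A card (a summary in numbers, counted over reactions of one class) of this reaction's class rests on 54 reactions that we have computed ourselves; each is, as drawn, a four-electron ring opening of a 2H-oxete; all of them start from a 2H-oxete with a group at position 2, the saturated carbon, a 3-methyl or 4-methyl-2H-oxete with a group at position 2, a 2-methyl-2H-oxete with a group at position 3 or 4, or a 2H-oxete with a trifluoromethyl group at position 4 and a group at position 2; where a reaction has more than one path, the card counts the one that forms the new stereogenic double bond in the (E) form. The setting: electronic energy, ωB97M-V/def2-TZVP//B3LYP-D3(BJ)/def2-SVP, the gas phase; a barrier is measured from the minimum at the reactant end of the path. Eight of ten barriers of the card lie between 15.2 kcal/mol and 27.5 kcal/mol; the median is 21.2 kcal/mol. Estimating each member by the median of all the others gives a mean absolute error of 3.9 kcal/mol, and 31% of the members come out within two kcal/mol. Made without this reaction, the estimate is 21.1 kcal/mol. This reaction's own calculation finds a barrier of 26.5 kcal/mol. Held against the range that eight in ten of the card's barriers fill, this barrier lies inside it. At 5.4 kcal/mol too low, the estimate's miss is larger than the card's mean error of 3.9 kcal/mol. At the saddle point, the card has O7-C9 between 1.96 Å and 2.01 Å in eight of ten reactions and estimates 1.98 Å; calculated: 1.95 Å.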